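Four bonds change in `C[O:5][C:4](C)(C)[CH2:8][N:6](C)N>>C[O:5][CH2:8][C:4](C)(C)[N:6](C)N`. As drawn, the reactant is an open chain in which a quaternary carbon with two methyl groups and a methoxy group is joined to a methylene group, and the methylene group is joined to the methylated nitrogen of a hydrazine unit. C4-N6 forms and C8-O5 forms, while C4-O5 breaks and C8-N6 breaks. The methoxy group and the hydrazine unit thus exchange their carbon atoms, and the reacting atoms form a ring of four atoms at the transition state.

Reactant end of the path, transition state, product end: in that order, the labelled atoms' IAO charges, at B3LYP-D3(BJ)/def2-SVP, in e: C4 0.24, 0.22, 0.14; O5 -0.40, -0.77, -0.38; C8 -0.15, -0.08, -0.04; N6 -0.16, -0.02, -0.17. O5 is the oxygen of the methoxy group, bonded to its own methyl carbon throughout, and N6 is the hydrazine nitrogen that carries a methyl group and the terminal amino group; of the three places it is at the transition state that O5 is most negative: by 0.37 e against the reactant end of the path, by 0.39 e against the product end; of the three places it is at the transition state that N6 is most positive: by 0.14 e against the reactant end of the path, by 0.15 e against the product end. Summed without regard to sign, the charge on the labelled atoms is larger at the transition state than at either end of the path.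

The Wiberg bond orders (IAO basis, at B3LYP-D3(BJ)/def2-SVP) of the bonds that change, again at the reactant end of the path, the transition state and the product end: C4-N6 0.02, 0.63, 0.96; C8-O5 0.03, 0.13, 0.97; C4-O5 0.93, 0.08, 0.01; C8-N6 1.00, 0.76, 0.03. C4-O5 ties the methoxy oxygen to the quaternary carbon of the reactant, and C8-O5 ties it to the methylene carbon of the product; among the bonds that form or break the one furthest along at the transition state is C4-O5, which breaks, at 93% of its change in bond order; the one least far along is C8-O5, which forms, at 10%. Over the bonds that form or break (C4-N6, C8-O5, C4-O5 and C8-N6) the synchronicity at the transition state comes to 0.58; at 1 all of them would have gone through the same share of their change in bond order. Two of the changing bonds end at the methoxy oxygen O5 and two at the methylated nitrogen N6. Added up over the changing bonds that end at one atom, the Wiberg orders at the reactant end of the path, at the transition state and at the product end come to: O5 (C8-O5 and C4-O5): 0.96, 0.21, 0.98, lowest at the transition state; N6 (C4-N6 and C8-N6): 1.02, 1.39, 0.99, highest at the transition state. Of every 100 labelled atoms, in the steps computed for this set as this one was, that have two or more changing bonds and are more negative at the transition state than at either end of the path, the sum of these bonds' orders is lowest at the transition state, by 0.10 or more against both ends, in 95, neither lowest nor highest by that much in 5, and highest in 0; O5 is one of the 95 with the lowest sum at the transition state. For the exchange of the methoxy group and the hydrazine unit across the ring of four atoms, the calculation gives a barrier in electronic energy above the minimum at the reactant end of the path at ωB97M-V/def2-TZVP//B3LYP-D3(BJ)/def2-SVP in the gas phase that comes to 78.7 kcal/mol.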